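`CO[C:2]1=[C:6](c2ccncc2)[CH2:8][S:1](=O)(=O)[CH2:7]1`

A methoxy group sits on C2 and a six-membered ring holding one nitrogen, joined through the carbon across from that nitrogen, sits on C6, and these two carbons share the double bond of the reactant: `CO[C:2]1=[C:6](c2ccncc2)[CH2:8][S:1](=O)(=O)[CH2:7]1>>CO[C:2]([C:6](c1ccncc1)=[CH2:8])=[CH2:7].O=[S:1]=O`. Each of them has a methylene neighbour: C7 is bonded to C2, and C8 is bonded to C6. Both methylene carbons are bonded to the sulfur S1, which also carries two doubly bonded oxygens. The atoms S1, C7, C2, C6 and C8 thus make a five-membered ring, and no atom of the reactant bears a formal charge. The five-membered ring is unsymmetrical as drawn: C7 stands next to the carbon with the methoxy group and C8 next to the carbon with the six-membered ring, so the two carbon-sulfur bonds are different bonds.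

What must change on the way to the right-hand side? The sulfur leaves with both its oxygens as neutral sulfur dioxide, `O=[S:1]=O`, so C8-S1 and C7-S1 both break. The four carbons C7, C2, C6 and C8 stay linked in one chain. In that chain C2-C7 rises to a double bond, C8-C6 rises to a double bond, and C6-C2 drops to a single bond. The result is the diene `[CH2:7]=[C:2](OC)[C:6](=[CH2:8])c1ccncc1`, with a methylene end at C7 and another at C8. The methoxy group stays on C2 and the six-membered ring stays on C6, and neither group has a bond on the list of changes. One molecule thus gives two. How high is the saddle point between the five-membered ring and these two fragments?

No structure was relaxed in a solvent: each number there rests on single points at the gas-phase geometries and is set against the gas phase; energies are electronic, at B3LYP-D3(BJ)/def2-SVP, the barrier counted from the minimum at the reactant end of the path; 0.5 kcal/mol or less counts as about the same. The calculation gives this loss of sulfur dioxide a barrier of 19.9 kcal/mol in the gas phase. For acetonitrile, the conductor-like model raises the barrier by 1.4 kcal/mol; SMD raises it by 2.0 kcal/mol. For toluene, the conductor-like model raises the barrier by 0.8 kcal/mol; SMD raises it by 1.1 kcal/mol. In the conductor-like model the barrier comes out 0.6 kcal/mol higher in acetonitrile than in toluene. The charges are IAO charges. The labelled atoms are the sulfur S1, the methylene carbons C7 and C8, and the doubly bonded carbons C2 and C6: at them C8-S1 and C7-S1 break, C8-C6 and C2-C7 rise to double bonds, and C6-C2 drops to a single bond. At the transition state the labelled atoms bear 0.57 e less charge, signs aside, than at the reactant end of the path. In every 100 steps computed alike whose labelled atoms bear over 0.10 e less charge, signs aside, at the transition state, acetonitrile in the conductor-like model lowers the barrier in 31, raises it in 34 and leaves it about the same in 35: this step belongs to the 34 with the higher barrier; in SMD acetonitrile raises this step's barrier. This step's gas-phase barrier is better taken from ωB97M-V/def2-TZVP, which on the same geometries gives 32.0 kcal/mol.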